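The group that varies in this series sits directly on a reacting atom. In `[CH:1]#[N+:3][O-:5]` the carbon C1 carries one hydrogen and is triple-bonded to N3, which bears a formal positive charge and holds O5, the atom with the formal negative charge. The second molecule, `CCS(=O)(=O)[C:9]#[N:2]`, is the same in all five members: its C9 is triple-bonded to N2 and carries an ethylsulfonyl group through sulfur. A fixed group therefore stands on one reacting atom of the nitrile, and a changing group stands on one end of the chain of C1, N3 and O5.

The hydrogen member, as drawn, is `[CH:1]#[N+:3][O-:5].CCS(=O)(=O)[C:9]#[N:2]>>CCS(=O)(=O)[c:9]1[o:5][n:3][cH:1][n:2]1`. Two bonds form, C1-N2 and O5-C9, and each end of the chain meets one atom of the nitrile. C1-N3 and N2-C9 start as triple bonds and end as bonds of a ring. In the product, O5, N3, C1, N2 and C9 make up a five-membered ring, and no atom of the chain has lost its neighbour. The ethylsulfonyl group ends up on C9, between O5 and N2, and the varied group on C1, between N2 and N3. The transition state also holds the reacting atoms in a ring of five atoms, in every member.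

The other four partners replace the hydrogen on C1. In `[O-:5][N+:3]#[C:1]Br` a bromine atom is bonded there directly. In `C=C[C:1]#[N+:3][O-:5]`, `[O-:5][N+:3]#[C:1]C(F)(F)F` and `C[C:1]#[N+:3][O-:5]` the atom attached to C1 is carbon: the vinyl group places a carbon-carbon double bond beside the triple bond, the trifluoromethyl group a carbon with three fluorine atoms, and the methyl group a carbon with three hydrogens. As drawn, the members thus fall into three groups by the atom attached to C1: hydrogen, bromine, and carbon in the remaining three. Everything else in the reacting ring is common to all of them. The attached atom stands two bonds from N3 and three bonds from O5. C1-N2 forms at the atom that bears the group, and O5-C9 forms at the other end of the chain, at an atom that the group does not touch.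

Several questions arise from these drawings. How high is the barrier for each member? Do the three carbon-bound groups give one barrier among themselves? Which other quantity changes from member to member along with the barrier?

Unless something else is named, an energy here is an electronic energy at ωB97M-V/def2-TZVP on geometries from B3LYP-D3(BJ)/def2-SVP in the gas phase, and a barrier is counted from the separated molecules. With the group on C1 as the sole change in structure, the calculation places the members in rising order of the barrier in electronic energy above the separated molecules at ωB97M-V/def2-TZVP//B3LYP-D3(BJ)/def2-SVP in the gas phase: the methyl member, 8.2 kcal/mol, and the vinyl member, 8.2 kcal/mol, and the bromo member, 8.8 kcal/mol, about the same; the trifluoromethyl member, 11.5 kcal/mol, and the hydrogen member, 12.1 kcal/mol, about the same. Between them the members span a range of 3.9 kcal/mol between the lowest and the highest value of the barrier in electronic energy above the separated molecules at ωB97M-V/def2-TZVP//B3LYP-D3(BJ)/def2-SVP in the gas phase in the series.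

The quantity to ask about next is the energy of the whole change, from the two molecules to the ring. Closing the ring places the members in rising order of the reaction energy in electronic energy between the separate, relaxed molecules of the two sides at ωB97M-V/def2-TZVP//B3LYP-D3(BJ)/def2-SVP in the gas phase: the bromo member, -66.7 kcal/mol; the trifluoromethyl member, -64.4 kcal/mol; the vinyl member, -62.7 kcal/mol, and the methyl member, -62.5 kcal/mol, about the same; the hydrogen member, -61.2 kcal/mol. Does the lower reaction energy go with the lower barrier in each pair?

Among the five members, in four of the six pairs that differ in both, the lower barrier in electronic energy above the separated molecules at ωB97M-V/def2-TZVP//B3LYP-D3(BJ)/def2-SVP in the gas phase goes with the lower reaction energy between the separate, relaxed molecules of the two sides, in the other two with the higher: the two do not go one way together.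

Attention now turns to the saddle point itself. What separates the reacting atoms there, at the two bonds that are forming? The computed geometries have C1-N2 at 2.07 Å and O5-C9 at 2.17 Å at the transition state of the methyl member, beside C1-N2 at 2.07 Å and O5-C9 at 2.19 Å at the transition state of the vinyl member. The same two distances appear as C1-N2 at 2.09 Å and O5-C9 at 2.21 Å at the transition state of the bromo member, and as C1-N2 at 2.04 Å and O5-C9 at 2.26 Å at the transition state of the hydrogen member. Alongside these stands C1-N2 at 2.01 Å and O5-C9 at 2.34 Å at the transition state of the trifluoromethyl member. Does the shorter O5-C9 distance go with the lower barrier in each pair?

Among the five members, in every pair that differs in both, the lower barrier in electronic energy above the separated molecules at ωB97M-V/def2-TZVP//B3LYP-D3(BJ)/def2-SVP in the gas phase goes with the shorter O5-C9 distance at the transition state.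

The distribution of electrons at the saddle point comes next. The charges are IAO charges and the bond orders are of Wiberg's kind, in the IAO basis, at B3LYP-D3(BJ)/def2-SVP. How far has the change from the two molecules come at that point? The transition state is early in all five members. For two of the members the calculation also compares the two new bonds: at the transition state of the methyl member, C1-N2 and O5-C9 are about equally far along, and C1-N2 and O5-C9 are about equally far along at the transition state of the bromo member.

The new bond from C1 runs to N2, the nitrogen of the nitrile. What charge does N2 carry at the saddle point? The computed charges are -0.23 e on N2 at the transition state of the methyl member and -0.22 e on N2 at the transition state of the vinyl member. Beside these come -0.20 e on N2 at the transition state of the bromo member, -0.19 e on N2 at the transition state of the hydrogen member and -0.18 e on N2 at the transition state of the trifluoromethyl member. And what of C1 itself, the atom that bears the varied group? In rising order of the charge on C1 at the transition state: the bromo member, -0.04 e, and the hydrogen member, -0.04 e, about the same; the trifluoromethyl member, 0.05 e; the vinyl member, 0.14 e, and the methyl member, 0.15 e, about the same. Does a more positive charge on C1 go with a lower barrier in each pair?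

Among the five members, in four of the five pairs that differ in both, the lower barrier in electronic energy above the separated molecules at ωB97M-V/def2-TZVP//B3LYP-D3(BJ)/def2-SVP in the gas phase goes with the more positive charge on C1 at the transition state, in the other one with the more negative; in one further pair the barrier differs though that charge does not.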